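Bonds to track in `CC(C)C(=O)[CH:7]=[CH2:9].C1CC1[C:6](=[O:3])[O:1][OH:5]>>CC(C)C(=O)[C@H:7]1[CH2:9][O:5]1.C1CC1[C:6]([OH:3])=[O:1]`: C9-O5, C7-O5 and H5-O3 form, while O5-H5 and O5-O1 break. The step drawn here, read from left to right, is an epoxidation of an alkene by a peracid (the Prilezhaev reaction). On the right, `CC(C)C(=O)[C@H]1CO1` carries a three-membered ring with one oxygen in it, and the other product is the acid `O=C(O)C1CC1`. There is one saddle point between the two sides, but what do I write down when somebody asks for its barrier? Which kind of energy do I quote, and from which starting point do I count?

Fix the convention before any number: unless something else is named, barriers are counted from the separated molecules and given in electronic energy, in the gas phase, at ωB97M-V/def2-TZVP//B3LYP-D3(BJ)/def2-SVP. On that footing the step has a barrier of 26.2 kcal/mol at ωB97M-V/def2-TZVP//B3LYP-D3(BJ)/def2-SVP in the gas phase, in electronic energy, above the separated molecules.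

Now keep the saddle point and the zero fixed and walk through the kinds of energy, one at a time. The zero-point correction brings a barrier of 26.1 kcal/mol at ωB97M-V/def2-TZVP//B3LYP-D3(BJ)/def2-SVP in the gas phase, in electronic energy with zero-point energy, above the separated molecules. The enthalpy of activation is the heat needed at constant pressure to take the reactants up to the transition state. The calculation places that quantity at a barrier of 26.0 kcal/mol at ωB97M-V/def2-TZVP//B3LYP-D3(BJ)/def2-SVP in the gas phase, in enthalpy, above the separated molecules. Free energy comes next, and it opens with a barrier of 38.0 kcal/mol at ωB97M-V/def2-TZVP//B3LYP-D3(BJ)/def2-SVP in the gas phase, in free energy (harmonic, 1 atm), above the separated molecules. The low-mode treatment brings a barrier of 39.4 kcal/mol at ωB97M-V/def2-TZVP//B3LYP-D3(BJ)/def2-SVP in the gas phase, in free energy (low modes after Grimme, 1 atm), above the separated molecules. The standard state is the last switch on the list. The harmonic free energy then stands at a barrier of 36.1 kcal/mol at ωB97M-V/def2-TZVP//B3LYP-D3(BJ)/def2-SVP in the gas phase, in free energy (harmonic, 1 M), above the separated molecules. Its low-mode counterpart stands at a barrier of 37.5 kcal/mol at ωB97M-V/def2-TZVP//B3LYP-D3(BJ)/def2-SVP in the gas phase, in free energy (low modes after Grimme, 1 M), above the separated molecules.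

Note to self: two partners means two possible zeros, the separated molecules or the complex that they form. The second zero gives a barrier of 32.8 kcal/mol at ωB97M-V/def2-TZVP//B3LYP-D3(BJ)/def2-SVP in the gas phase, in electronic energy, above the complex of the two partners. Its free-energy twin is a barrier of 33.3 kcal/mol at ωB97M-V/def2-TZVP//B3LYP-D3(BJ)/def2-SVP in the gas phase, in free energy (harmonic, 1 M), above the complex of the two partners. How far apart do the two zeros lie on the cheaper method used for the geometries? For that method, counted from the complex of the two partners the barrier in electronic energy at B3LYP-D3(BJ)/def2-SVP in the gas phase is 9.6 kcal/mol higher than counted from the separated molecules. One caution: in a basis of this size each partner borrows the other's basis functions once the two are close, which lowers the complex and the transition state by a few kcal/mol against the separated molecules (basis-set superposition).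

Where does the step lead once it is past the saddle point? The step has a -50.0 kcal/mol reaction energy at ωB97M-V/def2-TZVP//B3LYP-D3(BJ)/def2-SVP in the gas phase, in electronic energy, between the minima at the two ends of the path. The geometry method gives a -49.3 kcal/mol reaction energy at B3LYP-D3(BJ)/def2-SVP in the gas phase, in electronic energy, between the minima at the two ends of the path.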